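`C[C:7](=O)[NH2:2].C=[C:3]1N[C:5]1=C`

The bonds to be made and broken join the atoms labelled C3, C5, C7 and N2 in this reaction: `C[C:7](=O)[NH2:2].C=[C:3]1N[C:5]1=C>>C=[C:3](N[C:5](=C)[C:7](C)=O)[NH2:2]`. A carbon-carbon bond forms, a carbon-nitrogen bond forms, a carbon-carbon bond breaks and a carbon-nitrogen bond breaks: this pattern the step shares with the other members of its class, steps that start from two molecules, all from a public data set, all recomputed at one level. Of a structure only the changing bonds, and which of them have an atom in common, decide on membership; 10 non-hydrogen atoms is the largest member's size.

What are the two molecules? One is acetamide. Its carbonyl carbon is C7, which bears a doubly bonded oxygen, a methyl group and an amino group whose nitrogen is N2. The other is a three-membered ring of C3, C5 and a nitrogen that carries one hydrogen. Outside the ring, C3 and C5 each hold a methylene group by a double bond.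

Which bonds change, and between which atoms? In the amide, C7-N2 breaks, which parts the amino group from the carbonyl carbon. In the ring, C3-C5 breaks, and this is the ring bond that faces the ring nitrogen. C7-C5 forms, linking the carbonyl carbon to the ring carbon C5. N2-C3 forms, linking the amino nitrogen to the ring carbon C3.

What shape do the reacting atoms take at the saddle point? There C7, N2, C3 and C5 form a ring of four atoms.

What is new in the product? It is an open chain, with the three-membered ring gone. C3 now bears the amino group of N2, and C5 now bears the acetyl group through C7.

Measured from the separated molecules, the two barriers share one level, B3LYP-D3(BJ)/def2-SVP, which also gave geometries and harmonic frequencies; each gas counts as ideal, 1 atm, 298.15 K; in this class two molecules meet at the saddle point. To the electronic barrier are added the changes in zero-point energy and thermal enthalpy and the entropy term, which is minus the temperature times the change in entropy. This step has an electronic barrier of 57.9 kcal/mol; in free energy it stands at 72.3 kcal/mol: a correction of +14.4 kcal/mol. The entropy term alone comes to +14.4 kcal/mol: at the saddle point two molecules move as one unit, and free motion has turned into vibration. Among 34 steps of this class the correction runs from +12.4 kcal/mol to +15.6 kcal/mol in four cases of five, with +13.6 kcal/mol as its median; the step told here lies inside that range. Adding 13.6 kcal/mol to the electronic barrier of each of these steps gave the one in free energy to within 2.0 kcal/mol in at least four cases in five: the margin to keep. 57.9 kcal/mol plus 13.6 kcal/mol makes 71.5 kcal/mol; computed: 72.3 kcal/mol; the gap, 0.8 kcal/mol, lies inside the margin.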